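`Cl/[CH:7]=[CH:1]/[CH:5]=[CH2:6].C/[CH:8]=[CH:3]/C#N`

Six atoms carry every change in this step: C7, C1, C5 and C6 of the diene `C=C/C=C/Cl`, plus C8 and C3 of the alkene `C/C=C/C#N`. I trace them with the labels in place: `Cl/[CH:7]=[CH:1]/[CH:5]=[CH2:6].C/[CH:8]=[CH:3]/C#N>>C[C@H:8]1[CH2:6][CH:5]=[CH:1][C@H:7](Cl)[C@@H:3]1C#N`. At the saddle point these reacting atoms form a ring of six atoms, and its shape is endo.

I go through the bonds one at a time. C6-C8 forms. C7-C3 forms. That makes two new bonds, one at each end of the diene. C6-C5 drops to a single bond. C1-C7 drops to a single bond. C8-C3 drops to a single bond. C5-C1 rises to a double bond. The chlorine stays on C7. The cyano group stays on C3. The methyl group stays on C8. The product is `C[C@H]1CC=C[C@H](Cl)[C@@H]1C#N`, a cyclohexene as drawn.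

The bookkeeping is done. Now I need an energy, and an energy needs a convention. I fix it here: what follows is electronic energy at B3LYP-D3(BJ)/def2-SVP in the gas phase wherever nothing else is named, with each barrier counted from the separated molecules. The saddle point and the minima on both sides were optimised at that level. Every other level is a single point on those structures.

What is open? How high is the barrier at the geometry's own level? How many kilocalories lie between that number and the number at each of the other four levels, and in which direction?

I take the shifts before the barriers. I begin with the neighbour in name: in electronic energy in the gas phase, the change from B3LYP-D3(BJ)/def2-SVP to B3LYP/def2-SVP//B3LYP-D3(BJ)/def2-SVP raises the barrier, counted from the separated molecules, by 10.9 kcal/mol. The next level keeps the basis set and the correction term: in electronic energy in the gas phase, the change from B3LYP-D3(BJ)/def2-SVP to PBE0-D3(BJ)/def2-SVP//B3LYP-D3(BJ)/def2-SVP lowers the barrier, counted from the separated molecules, by 1.7 kcal/mol. Then another name with the same basis set: in electronic energy in the gas phase, the change from B3LYP-D3(BJ)/def2-SVP to ωB97X-D/def2-SVP//B3LYP-D3(BJ)/def2-SVP raises the barrier, counted from the separated molecules, by 4.3 kcal/mol. The remaining level changes the basis set as well: in electronic energy in the gas phase, the change from B3LYP-D3(BJ)/def2-SVP to ωB97M-V/def2-TZVP//B3LYP-D3(BJ)/def2-SVP raises the barrier, counted from the separated molecules, by 6.2 kcal/mol.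

Now the barriers themselves. My starting number is a 15.4 kcal/mol barrier in electronic energy above the separated molecules at B3LYP-D3(BJ)/def2-SVP in the gas phase. For the neighbour in name I write down a 26.3 kcal/mol barrier in electronic energy above the separated molecules at B3LYP/def2-SVP//B3LYP-D3(BJ)/def2-SVP in the gas phase. The single point that comes next yields a 13.7 kcal/mol barrier in electronic energy above the separated molecules at PBE0-D3(BJ)/def2-SVP//B3LYP-D3(BJ)/def2-SVP in the gas phase. After it I note a 19.7 kcal/mol barrier in electronic energy above the separated molecules at ωB97X-D/def2-SVP//B3LYP-D3(BJ)/def2-SVP in the gas phase. The list closes with a 21.6 kcal/mol barrier in electronic energy above the separated molecules at ωB97M-V/def2-TZVP//B3LYP-D3(BJ)/def2-SVP in the gas phase.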